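Student: What does putting bromo in place of the methyl group on the alkyne do to this ring closure?

Tutor: In `C/[N:5]=[N+:7](\C)[N-:1]C(=O)C(F)(F)F.C[C:9]#[CH:4]>>C[N:5]1[N:7](C)[N:1](C(=O)C(F)(F)F)[CH:4]=[C:9]1C` the bonds to make are N5-C9 and N1-C4, while N5-N7 drops to a single bond and C9-C4 drops to a double bond. Count the ring atoms of the product as drawn: N5, N7, N1, C4 and C9, five in all. The bromo member carries the same labels: `C/[N:5]=[N+:7](\C)[N-:1]C(=O)C(F)(F)F.Br[C:9]#[CH:4]>>C[N:5]1[N:7](C)[N:1](C(=O)C(F)(F)F)[CH:4]=[C:9]1Br`.

Now look at where the two drawings differ. They differ in one group, the one on C9. That carbon is itself a reacting atom: it is the alkyne end that meets N5 in the new bond N5-C9. C4, at the other end, carries a hydrogen in both members and meets N1. The trifluoroacetyl group on N1 and the methyl groups on N5 and N7 are the same in both drawings.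

Three questions are open, then. What does the swap do to the barrier? What does it do at N5-C9, the bond on the changed carbon? And what does it do at N1-C4, one atom further along the alkyne?

Take the barrier. The level is ωB97M-V/def2-TZVP//B3LYP-D3(BJ)/def2-SVP in the gas phase and the energies are given in electronic energy, unless something else is named; a barrier is counted from the separated molecules. In the calculation, going from the methyl member to the bromo member lowers the barrier in electronic energy above the separated molecules at ωB97M-V/def2-TZVP//B3LYP-D3(BJ)/def2-SVP in the gas phase by 2.7 kcal/mol, from 14.6 kcal/mol to 11.9 kcal/mol.

Now open each transition state and go bond by bond. The group stands on C9. The bond to ask about next is N5-C9. In the optimised structures, N5-C9 at the transition state of the methyl member, 2.15 Å, is shorter than that bond at the transition state of the bromo member, 2.19 Å.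

Next comes N1-C4. Within each structure, set the two new bonds beside each other. N5-C9 at the transition state of the methyl member, 2.15 Å, and N1-C4, 2.16 Å, are about the same. N5-C9 at the transition state of the bromo member, 2.19 Å, and N1-C4, 2.17 Å, are about the same.

How much of its change in bond order has each new bond made by this point? Bond orders are Wiberg bond orders in the IAO basis, at B3LYP-D3(BJ)/def2-SVP. Side by side, the two members are about the same in the N1-C4 distance, the share of its change in bond order that N5-C9 has made and the share of its change in bond order that N1-C4 has made, all at the transition state.

And within each member, which new bond has come further? At the transition state of the methyl member, N5-C9 and N1-C4 are about equally far along, and at the transition state of the bromo member, N1-C4 and N5-C9 are about equally far along.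

Where on the path do the two saddle points stand? The transition state is early in both members.

Where does each step end, once the ring is closed? As computed, the reaction energy in electronic energy between the separate, relaxed molecules of the two sides at ωB97M-V/def2-TZVP//B3LYP-D3(BJ)/def2-SVP in the gas phase for the methyl member, -59.7 kcal/mol, is higher than that for the bromo member, -66.3 kcal/mol.

Finally, set this comparison beside the pair of barriers above: the barrier in electronic energy above the separated molecules at B3LYP-D3(BJ)/def2-SVP in the gas phase for the methyl member, 8.3 kcal/mol, is higher than that for the bromo member, 5.9 kcal/mol.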